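`CC(C)/[CH:2]=[S+:8]/[O-:3].CS(=O)(=O)/[CH:6]=[CH:5]/C`

Look at the five atoms of the ring in which the bonds change, C2, S8, O3, C5 and C6, and find them in the step as drawn: `CC(C)/[CH:2]=[S+:8]/[O-:3].CS(=O)(=O)/[CH:6]=[CH:5]/C>>CC(C)[C@@H:2]1[S:8][O:3][C@H:5](C)[C@H:6]1S(C)(=O)=O`. The step drawn here, read from left to right, is a 1,3-dipolar cycloaddition of a sulfine (a thiocarbonyl oxide) to an alkene. On the left, C2 carries the isopropyl group and is double-bonded to S8, which holds O3. On the right, C5 carries a methyl group and C6 carries the methylsulfonyl group, with a double bond between them. What has to happen? Two new bonds form, C2-C6 and O3-C5. C2-S8 drops to a single bond, and so does C6-C5. At the transition state the reacting atoms form a ring of five atoms, and its shape is exo, with methylsulfonyl as the reference group.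

Now, how high is the barrier of this step? And which number deserves that name, when one saddle point can be quoted in several kinds of energy and from more than one zero? Let us take these questions in turn.

Start with the convention: what follows is electronic energy at ωB97M-V/def2-TZVP on geometries from B3LYP-D3(BJ)/def2-SVP in the gas phase wherever nothing else is named, with each barrier counted from the separated molecules. On that convention the step has a 14.2 kcal/mol barrier in electronic energy above the separated molecules at ωB97M-V/def2-TZVP//B3LYP-D3(BJ)/def2-SVP in the gas phase. What do you get with the vibrations at the zero point included? Your next stop is a 15.9 kcal/mol barrier in electronic energy with zero-point energy above the separated molecules at ωB97M-V/def2-TZVP//B3LYP-D3(BJ)/def2-SVP in the gas phase.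

The enthalpy of activation is the difference in enthalpy between the saddle point and the starting point, which means electronic energy with zero-point energy, thermal energy and the pressure-volume term included. For this step the calculation arrives at a 15.2 kcal/mol barrier in enthalpy above the separated molecules at ωB97M-V/def2-TZVP//B3LYP-D3(BJ)/def2-SVP in the gas phase.

And free energy? Here the step carries a 29.5 kcal/mol barrier in free energy (harmonic, 1 atm) above the separated molecules at ωB97M-V/def2-TZVP//B3LYP-D3(BJ)/def2-SVP in the gas phase. The treatment of the low modes is the next choice, and with it you read a 30.4 kcal/mol barrier in free energy (low modes after Grimme, 1 atm) above the separated molecules at ωB97M-V/def2-TZVP//B3LYP-D3(BJ)/def2-SVP in the gas phase. What remains? The standard state. The harmonic route now brings a 27.6 kcal/mol barrier in free energy (harmonic, 1 M) above the separated molecules at ωB97M-V/def2-TZVP//B3LYP-D3(BJ)/def2-SVP in the gas phase. The route with the Grimme treatment brings a 28.5 kcal/mol barrier in free energy (low modes after Grimme, 1 M) above the separated molecules at ωB97M-V/def2-TZVP//B3LYP-D3(BJ)/def2-SVP in the gas phase.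

Up to here every count began at the separated molecules. Where else can you start? The two partners also form a complex, and that minimum is a starting point of its own. Counted from there, the step has a 23.1 kcal/mol barrier in electronic energy above the complex of the two partners at ωB97M-V/def2-TZVP//B3LYP-D3(BJ)/def2-SVP in the gas phase. In free energy, from the same complex, you meet a 25.5 kcal/mol barrier in free energy (low modes after Grimme, 1 atm) above the complex of the two partners at ωB97M-V/def2-TZVP//B3LYP-D3(BJ)/def2-SVP in the gas phase.

How far apart do the two zeros lie? Counted from the complex of the two partners the barrier in electronic energy at B3LYP-D3(BJ)/def2-SVP in the gas phase is 16.0 kcal/mol higher than counted from the separated molecules. Keep basis-set superposition in mind: with a double-zeta basis, partners that sit close use each other's basis functions, so the complex and the saddle point both come out a few kcal/mol too low relative to the separated molecules.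

Where does the step lead? The path has a reaction energy of -31.5 kcal/mol in electronic energy between the minima at the two ends of the path at B3LYP-D3(BJ)/def2-SVP in the gas phase. The calculation also gives a reaction energy of -26.9 kcal/mol in electronic energy between the minima at the two ends of the path at ωB97M-V/def2-TZVP//B3LYP-D3(BJ)/def2-SVP in the gas phase.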